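`COC(=O)[CH2:8][CH2:3][O:1][CH:6]=[O:7]>>COC(=O)[CH:8]=[CH2:3].[O:1]=[CH:6][OH:7]`

`C[CH2:8][CH2:3][O:1][CH:6]=[O:7]>>C[CH:8]=[CH2:3].[O:1]=[CH:6][OH:7]`

As drawn, from left to right, either reaction is an ester pyrolysis (syn elimination of an acid from a carboxylic or carbonic ester).

The single change between the two structures is the group on C8, the carbon that gives up H8: the 2-(methoxycarbonyl)ethyl member has a methoxycarbonyl group there, the propyl member a methyl group. The 2-(methoxycarbonyl)ethyl member is a formate ester whose carbon chain ends in a methyl ester; the propyl member is propyl formate. In both reactions, H8-O7 forms, while H8-C8 and C3-O1 break. C8-C3 rises to a double bond, O1-C6 rises to a double bond, and C6-O7 drops to a single bond. The reacting atoms H8, C8, C3, O1, C6 and O7 form a ring of six atoms at the transition state. Both reactions give formic acid; its partner is methyl acrylate from the 2-(methoxycarbonyl)ethyl member and propene from the propyl member.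

Electronic energy and the gas phase apply to every barrier here; no structure is optimised anew for either level: the geometries are those of B3LYP-D3(BJ)/def2-SVP; the zero of both barriers is the reactant at its lowest located minimum; a gap is called only where it is larger than 1.0 kcal/mol.

The 2-(methoxycarbonyl)ethyl member's barrier stands at 41.2 kcal/mol and the propyl member's at 50.3 kcal/mol at B3LYP/def2-SVP; between the two lies a gap of 9.1 kcal/mol, the 2-(methoxycarbonyl)ethyl member being the lower.

At B3LYP-D3(BJ)/def2-SVP, the 2-(methoxycarbonyl)ethyl member has a barrier of 42.0 kcal/mol and the propyl member one of 49.8 kcal/mol: the 2-(methoxycarbonyl)ethyl member has the lower barrier, by 7.8 kcal/mol.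

Going from B3LYP/def2-SVP to B3LYP-D3(BJ)/def2-SVP, the barrier of the 2-(methoxycarbonyl)ethyl member moves by +0.8 kcal/mol, that of the propyl member by -0.5 kcal/mol; with its sign, as the propyl member's barrier less the 2-(methoxycarbonyl)ethyl member's, the gap reads +9.1 kcal/mol and then +7.8 kcal/mol: a move of 1.3 kcal/mol.

Over 195 counted pairs, made of 212 reactions of this class, barriers move by 0.4 kcal/mol in the median, gaps by 0.3 kcal/mol, each taken without its sign; in eight of ten pairs the gap moves by 0.9 kcal/mol at most; taken over the 143 pairs whose gap is called at B3LYP/def2-SVP: the same order at B3LYP-D3(BJ)/def2-SVP in 132, the other order in none, too close to call in 11; the class's count takes in this pair too.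

Turning to a further pair of the class, the gap at B3LYP-D3(BJ)/def2-SVP is usually found within 0.9 kcal/mol of the gap at B3LYP/def2-SVP; a single barrier moves further, though by less than twice as much: 0.4 kcal/mol in the median against 0.3 kcal/mol; what is counted is what the change of level does to a pair's gap, not the error of either level.

This pair's own move of the gap, 1.3 kcal/mol, lies beyond the 0.9 kcal/mol that covers eight cases of ten; and the order stands: the lower barrier is the 2-(methoxycarbonyl)ethyl member's at B3LYP/def2-SVP and at B3LYP-D3(BJ)/def2-SVP.

How often such an estimate holds was counted on some computed cases of the class; for further cases it may hold less often.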